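The forecaster saw the structures, the bonds that change, the level and the medium; it saw no number of the calculation. The step before it is `O=C1CC[N+:7](=[CH2:6])[N-:1]1.CN(C)[CH:4]=[CH2:9]>>CN(C)[C@H:4]1[N:1]2C(=O)CC[N:7]2[CH2:6][CH2:9]1`. As drawn, from left to right, this step is a 1,3-dipolar cycloaddition of an azomethine imine to an alkene. Partner A is `[CH2:6]=[N+:7]1CCC(=O)[N-:1]1`, which bears N1, C6 and N7, and partner B is `[CH2:9]=[CH:4]N(C)C`, which bears C4 and C9.

In partner A, C6 is doubly bonded to N7, which carries the formal positive charge. N1, bonded to N7, carries the formal negative charge and is also bonded to the carbonyl carbon of the same ring. In partner B, C4 bears the dimethylamino group and is doubly bonded to C9. Two bonds form, C6-C9 and N1-C4, and C6-N7 and C9-C4 each drop to a single bond. A new ring of C4, N1, N7, C6 and C9 closes.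

From the structures one would expect the dimethylamino group on C4 to push electron density onto C9. The forecaster reasoned that C6 should be the electrophilic end of partner A, with the positive charge of N7 beside it. It reasoned that the amide carbonyl would drain charge from N1 and make it a weaker nucleophile toward C4. The forecaster concluded that C6-C9 should run ahead of N1-C4, with a typical early carbon-carbon contact at the one and a distinctly longer distance at the other. The forecaster argued that the small size of both partners and the strong activation of the alkene should keep the barrier down. It concluded that the transition state would lie early on the way to product, since one bond should be partly formed and the other hardly begun.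

Now the calculation. Throughout, the level is M06-2X/def2-TZVP//B3LYP-D3(BJ)/def2-SVP in the gas phase, the energies are given in electronic energy and a barrier is counted from the separated molecules, unless something else is named. The optimised saddle point has a single imaginary frequency of 285i cm-1. For the climb to it, the calculation gives a barrier of 3.5 kcal/mol in electronic energy above the separated molecules at M06-2X/def2-TZVP//B3LYP-D3(BJ)/def2-SVP in the gas phase. The blind forecast of 9.0 kcal/mol for the barrier in electronic energy above the separated molecules at M06-2X/def2-TZVP//B3LYP-D3(BJ)/def2-SVP in the gas phase turned out 5.5 kcal/mol too high. Across the whole step there is a reaction energy that comes to -40.0 kcal/mol in electronic energy between the separate, relaxed molecules of the two sides at M06-2X/def2-TZVP//B3LYP-D3(BJ)/def2-SVP in the gas phase.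

What does each partner pay to take up its shape at the saddle point? The electronic distortion energy of partner A at B3LYP-D3(BJ)/def2-SVP in the gas phase, 12.8 kcal/mol, is larger than that of partner B, 5.9 kcal/mol. Opposite these costs stands an electronic interaction energy of -21.5 kcal/mol between the two distorted partners at the transition state at B3LYP-D3(BJ)/def2-SVP in the gas phase. On the frontier orbitals, the gap from the HOMO of partner A to the LUMO of partner B at B3LYP-D3(BJ)/def2-SVP, 7.3 eV, is larger than the gap from the HOMO of partner B to the LUMO of partner A at B3LYP-D3(BJ)/def2-SVP, 3.6 eV.

The geometry comes next. The optimised structure has C6-C9 measuring 2.14 Å at the transition state; the forecast of 2.12 Å for C6-C9 turned out 0.02 Å too short, which counts as a hit. The other forming bond shows N1-C4 measuring 2.65 Å; the forecast of 2.72 Å for N1-C4 turned out 0.07 Å too long, which counts as a hit. The path closes with C6-C9 measuring 1.54 Å at the product end of the path and N1-C4 measuring 1.47 Å.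

For what follows, charges are IAO charges and bond orders are Wiberg bond orders in the IAO basis, at B3LYP-D3(BJ)/def2-SVP. The saddle point carries a C6-C9 bond order of 0.40 at the transition state and an N1-C4 bond order of 0.12. Of the bonds drawn double in the partners, it shows a C6-N7 bond order of 1.38 and a C9-C4 bond order of 1.44. Along the path the bonds change in one stage. Along the path N1-C4 lags behind C6-C9. Of the stretching of the two forming bonds in the imaginary mode, C6-C9 makes up 86%. As for the forming bonds, C6-C9 stands at 40% of its change in bond order at the transition state, and N1-C4 stands at 13% of its change in bond order. On average the two forming bonds stand at 27% of their change in bond order. The blind forecast that the transition state would be early holds: the saddle point is early.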